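`C/[N:3]=[C:6](C(F)F)/[CH:5]=[CH:2]\[O:1][Si:9](C)(C)C`

N3-Si9 has to form. O1-Si9 has to break. Both can be read off this drawing: `C/[N:3]=[C:6](C(F)F)/[CH:5]=[CH:2]\[O:1][Si:9](C)(C)C>>C[N:3](/[C:6](C(F)F)=[CH:5]\[CH:2]=[O:1])[Si:9](C)(C)C`. As drawn, from left to right, this step is a 1,5-shift of a silyl group from oxygen to nitrogen.

On the left stands one open-chain molecule with a different working end on each side. At one end is an imine, its carbon-nitrogen double bond lying between N3 and C6. At the other end is a silyl enol ether, its carbon-carbon double bond lying between C5 and C2, with O1 on C2 and the silyl group on O1 through Si9. The chain from O1 to N3 runs through C2, C5 and C6. On the right stands again one open-chain molecule, made of the same atoms. The new bond is N3-Si9, which makes N3 a silylated amine nitrogen. The O1-Si9 bond is lost, and O1 becomes the oxygen of an aldehyde at C2. Within the chain, C2-O1 rises to a double bond and C5-C2 drops to a single bond. C6-C5 rises to a double bond, and N3-C6 drops to a single bond. Si9 carries three methyl groups. N3 carries a methyl group, C6 a difluoromethyl group, and C5 and C2 one hydrogen each.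

The level is B3LYP-D3(BJ)/def2-SVP in the gas phase, for geometries and harmonic frequencies too; the class is one in which one molecule becomes another; for both reaction energies the reactant side's energy is taken off the product side's: a difference between the reactant and the product, each at its lowest located minimum. The correction of this step is +0.4 kcal/mol: its reaction energy is 1.2 kcal/mol in electronic energy and 1.6 kcal/mol with zero-point energy. Every vibration keeps some energy even at absolute zero, its zero-point energy; the number of molecules stays the same, so no free motion is traded for vibration: the correction comes from vibrations that have grown stiffer or softer. Leaving the class aside and counting all 14,077 computed steps in which one molecule becomes another, none larger than 26 non-hydrogen atoms, the correction has a median of 0.0 kcal/mol, and four in five lie between -0.9 kcal/mol and +1.8 kcal/mol; for any such step of a class not counted here the electronic reaction energy stands as the estimate; margin 1.8 kcal/mol. Set apart as this class, 66 counted steps show a median correction of +0.7 kcal/mol, with +0.3 kcal/mol to +1.0 kcal/mol for four in five; the step told here stands inside that range. The finer rule puts the reaction energy with zero-point energy of a further step of the class at its electronic reaction energy plus 0.7 kcal/mol, margin 0.4 kcal/mol, as far as that range reaches from the median; both margins are on the correction between the two kinds of energy, neither on the level's own error. Here the rule by the count of molecules leaves 1.2 kcal/mol as it stands, and the calculation gives 1.6 kcal/mol: a gap of 0.4 kcal/mol, inside that rule's margin of 1.8 kcal/mol. With the class known, 1.2 kcal/mol plus 0.7 kcal/mol comes to 1.9 kcal/mol, which leaves 0.3 kcal/mol to the computed 1.6 kcal/mol, inside the class's margin of 0.4 kcal/mol; on this step the class's rule is the closer of the two.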